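Notes to self, one step to reason through from the drawing: `CCC(=O)[C@H:3]1[C:2](=O)[O:9][C:5]1=C(C)C>>CCC(=O)[CH:3]=[C:2]=O.CC(C)=[C:5]=[O:9]`.

The forecaster reasoned that C2-O9 and C3-C5 sit across the ring from each other, and that cleaving both should release two ketene fragments in one step.

The step drawn here, read from left to right, is a [2+2] cycloreversion of a 4-alkylidene beta-lactone to two ketenes.

Reading the drawing slowly, since the labels are easy to mix up. The reactant `CCC(=O)[C@H:3]1[C:2](=O)[O:9][C:5]1=C(C)C` has a four-membered ring. Going round it, C3 carries the propanoyl group and one hydrogen, C2 carries the carbonyl oxygen, O9 links C2 to C5, and C5 carries the exocyclic double bond to the carbon with the two methyl groups. One product, `CCC(=O)[CH:3]=[C:2]=O`, contains C3, C2 and the propanoyl group. The other product, `CC(C)=[C:5]=[O:9]`, contains C5, O9 and the two methyl groups. C3-C5 breaks and C2-O9 breaks in the same step. C3-C2 rises to a double bond, and O9-C5 rises to a double bond.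

Back to the forecaster's line of thought, from the energy side. The forecaster argued that two single bonds must be converted into two new pi systems, and it reasoned that the two ketenes would lie above the closed ring in energy. From that the forecaster inferred an endothermic step, and it guessed a single figure for the barrier.

Then the bonds, one at a time. The forecaster judged C2-O9 to be the weaker and more polar ring bond. It reasoned that the lone pairs on O9 and the carbonyl on C2 would assist the stretching of that bond. The forecaster expected C3-C5 to remain largely intact in the meantime. The acyl group on C3 should stabilise negative character there, and the two methyl groups should stabilise positive character on C5. The forecaster expected C2-O9 to be essentially broken at the transition state and C3-C5 to be stretched beyond its normal length. Finally, the forecaster reasoned that products lying uphill should place the transition state late along the coordinate.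

Now the calculation, energies to begin with. Energies are given in electronic energy at ωB97M-V/def2-TZVP//B3LYP-D3(BJ)/def2-SVP in the gas phase, unless something else is named, and a barrier is counted from the minimum at the reactant end of the path. The energy balance of the step comes to a 22.1 kcal/mol reaction energy in electronic energy between the minima at the two ends of the path at ωB97M-V/def2-TZVP//B3LYP-D3(BJ)/def2-SVP in the gas phase. The height of the step comes out as a barrier of 53.3 kcal/mol in electronic energy above the minimum at the reactant end of the path at ωB97M-V/def2-TZVP//B3LYP-D3(BJ)/def2-SVP in the gas phase. The blind forecast of 41.0 kcal/mol for the barrier in electronic energy above the minimum at the reactant end of the path at ωB97M-V/def2-TZVP//B3LYP-D3(BJ)/def2-SVP in the gas phase was 12.3 kcal/mol too low.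

Next the geometry, carbon-carbon ring bond to begin with. The optimised structures have C3-C5 measuring 1.52 Å at the reactant end of the path, then C3-C5 measuring 1.69 Å at the transition state. The forecast of 1.95 Å for C3-C5 was 0.26 Å too long.

Over to the carbon-oxygen ring bond. The path shows C2-O9 measuring 1.38 Å at the reactant end of the path, then C2-O9 measuring 2.45 Å at the transition state. The forecast of 2.35 Å for C2-O9 was 0.10 Å too short, which counts as a hit.

That leaves the look of the saddle point, and for this the bond orders are needed. Charges are IAO charges and bond orders are Wiberg bond orders in the IAO basis, at B3LYP-D3(BJ)/def2-SVP. The two breaking ring bonds carry a bond order of 0.67 for C3-C5 at the transition state and a bond order of 0.08 for C2-O9. The remaining two ring bonds carry a bond order of 1.24 for C3-C2 and a bond order of 1.46 for O9-C5. The path has a single stage. Along the path C2-O9 changes before C3-C5. How far has each breaking bond come? C3-C5 has covered 32% of the way to its product bond order at the transition state, and C2-O9 has covered 92% of the way to its product bond order. On average the two breaking bonds stand at 62% of their change in bond order. The blind forecast that the transition state would be late holds: this is a late transition state.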